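Each reactant carries a methoxy group in the reaction `CO[c:6]1[cH:1][cH:7][cH:4]c(=O)[o:3]1.CO[C:9]#[CH:10]>>CO[C@@:6]12[CH:1]=[CH:7][C@@H:4](C(=O)[O:3]1)[CH:10]=[C:9]2OC`. As drawn, from left to right, this step is a Diels-Alder reaction of a 2-pyrone with an alkyne. The pyrone is a six-membered ring that holds one ring oxygen, O3, with a carbonyl group next to it. On the other side of O3 stands C6, which bears the methoxy group. C1, C7 and C4 each bear one hydrogen, and C4 is bonded to the carbonyl carbon. The alkyne is methoxyacetylene: C9 bears its methoxy group and C10 a hydrogen. The product is a bicyclic lactone with C6 and C4 as bridgeheads, linked by three bridges of two atoms each: C1 and C7, C10 and C9, and the carbonyl carbon with O3. Two bonds form. C6-C9 is new and joins the two carbons that bear methoxy groups, while C4-C10 is new and joins two carbons that each bear a hydrogen. No pair of atoms loses its bond altogether. In the ring, C1-C6 drops to a single bond, C4-C7 drops to a single bond, and C7-C1 rises to a double bond. C10-C9, a triple bond in the alkyne, is a double bond in the product. Each reaction energy is taken between the separate, relaxed molecules of the two sides; the energies are electronic, in the gas phase; both levels are run on one set of geometries, from B3LYP-D3(BJ)/def2-SVP. This step's reaction energy reads -38.6 kcal/mol at M06-2X/def2-TZVP and -43.9 kcal/mol at ωB97M-V/def2-TZVP: the reaction energy shifts by -5.3 kcal/mol. Among the 389 steps counted for this class, shifts run from -5.9 kcal/mol to -4.3 kcal/mol in eight cases of ten, with a median of -4.9 kcal/mol; this step is among those counted and lies inside that span. On a further step of the class, the estimate of the reaction energy at ωB97M-V/def2-TZVP is the value at M06-2X/def2-TZVP less 4.9 kcal/mol; the margin is 1.0 kcal/mol, as far as that span reaches from the median; such a margin covers the move from one level to the other and says nothing of the error left at the second. Applied to this step, the rule turns -38.6 kcal/mol into -43.5 kcal/mol (less 4.9 kcal/mol); the calculation at ωB97M-V/def2-TZVP has -43.9 kcal/mol; 0.4 kcal/mol apart, inside the margin.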